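Before any barrier earns trust, what has to be known? Start with what is attached to the reacting atoms in the reaction as drawn: `CCC(=O)c1cccc([C:8]#[N+:1][S-:5])c1.Br[C:6]#[CH:7]>>CCC(=O)c1cccc(-[c:8]2[n:1][s:5][cH:7][c:6]2Br)c1`. C8 carries a benzene ring, and that ring bears an ethyl ketone group meta to C8. C8 is triple-bonded to N1, which has a formal positive charge, and N1 is bonded to S5, which has a formal negative charge. In `[CH:7]#[C:6]Br`, C6 carries the bromine and C7 carries the hydrogen, with a triple bond between them.

As drawn, from left to right, this step is a 1,3-dipolar cycloaddition of a nitrile sulfide to an alkyne.

Which bonds must form? Two: C8-C6 and S5-C7. The product, `CCC(=O)c1cccc(-[c:8]2[n:1][s:5][cH:7][c:6]2Br)c1`, holds a new five-membered ring of three carbons, one nitrogen and one sulfur. The bromine stays on C6, and the ring drawn in this product places C6 between C8 and C7.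

So much for the drawing. A sceptic now asks what an energy for this step is worth. The saddle point and the minima on both sides were optimised at B3LYP-D3(BJ)/def2-SVP, and every other level named here is a single point on those geometries. For the energies, energies are given in electronic energy at B3LYP-D3(BJ)/def2-SVP in the gas phase, unless something else is named, and a barrier is counted from the separated molecules. What does each change of level do to this one barrier, and by how much?

Start with B3LYP/6-31G(d), which carries a different basis set and leaves the dispersion term out. In electronic energy in the gas phase, the change from B3LYP-D3(BJ)/def2-SVP to B3LYP/6-31G(d)//B3LYP-D3(BJ)/def2-SVP raises the barrier, counted from the separated molecules, by 8.6 kcal/mol. What if the functional and the dispersion term stay and only the basis set is exchanged? In electronic energy in the gas phase, the change from B3LYP-D3(BJ)/def2-SVP to B3LYP-D3(BJ)/def2-TZVP//B3LYP-D3(BJ)/def2-SVP raises the barrier, counted from the separated molecules, by 1.4 kcal/mol. And if the basis set stays and another functional takes over? In electronic energy in the gas phase, the change from B3LYP-D3(BJ)/def2-SVP to PBE0-D3(BJ)/def2-SVP//B3LYP-D3(BJ)/def2-SVP moves the barrier, counted from the separated molecules, by 0.1 kcal/mol, which counts as about the same.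

A shift alone leaves the reader without a height, so how high does the saddle point stand at each level? With the saddle point and the minima on both sides kept as optimised at B3LYP-D3(BJ)/def2-SVP, the barrier in electronic energy above the separated molecules in the gas phase comes to 9.1 kcal/mol at B3LYP-D3(BJ)/def2-SVP, 17.6 kcal/mol at B3LYP/6-31G(d), 10.4 kcal/mol at B3LYP-D3(BJ)/def2-TZVP and 9.2 kcal/mol at PBE0-D3(BJ)/def2-SVP.

What remains open is the energy between the two ends of the path, the separate reactants and the separate product. Does that number need the same caution? For the geometry's own level, the calculation has a reaction energy in electronic energy between the separate, relaxed molecules of the two sides at B3LYP-D3(BJ)/def2-SVP in the gas phase that comes to -84.3 kcal/mol. Taking the levels in the same order, the next entry is a reaction energy in electronic energy between the separate, relaxed molecules of the two sides at B3LYP/6-31G(d)//B3LYP-D3(BJ)/def2-SVP in the gas phase that comes to -77.2 kcal/mol. Then comes a reaction energy in electronic energy between the separate, relaxed molecules of the two sides at B3LYP-D3(BJ)/def2-TZVP//B3LYP-D3(BJ)/def2-SVP in the gas phase that comes to -82.4 kcal/mol. The last entry is a reaction energy in electronic energy between the separate, relaxed molecules of the two sides at PBE0-D3(BJ)/def2-SVP//B3LYP-D3(BJ)/def2-SVP in the gas phase that comes to -94.2 kcal/mol.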